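Groups first, as drawn in `C[N:7]1[C:2](=[O:10])[C:8](=[O:5])[CH:4]=[C:6]1c1cccc(C#N)c1>>C/[N:7]=[C:6](\c1cccc(C#N)c1)[CH:4]=[C:8]=[O:5].[C-:2]#[O+:10]`: the ring nitrogen N7 carries a methyl group, C6 carries a phenyl ring with a cyano group meta to the point of attachment, C4 carries a single hydrogen, and C2 and C8 are neighbouring carbonyl carbons, with O10 on C2 and O5 on C8.

As drawn, from left to right, this step is a loss of carbon monoxide from a pyrrole-2,3-dione to an imidoylketene.

The ring as drawn has five atoms, in the order N7, C2, C8, C4, C6, and it closes through the bond between C6 and N7. C2 has three neighbours, N7, C8 and O10, and it bears neither hydrogen nor any carbon substituent outside the ring. C8 stands between C2 and C4. C4 and C6 share the one carbon-carbon double bond of the ring, and C6 is bonded to N7, to C4 and to the aryl ring.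

Two bonds break, N7-C2 and C2-C8. Both belong to C2, so that carbon departs from the ring with O10 as its only partner. One molecule gives two, and both sides are neutral overall. C2-O10 rises to a triple bond, and the free carbon monoxide is drawn with a formal minus charge on C2 and a formal plus charge on O10. In the remaining four-atom chain, N7-C6 rises to a double bond, C4-C6 drops to a single bond and C8-C4 rises to a double bond. No bond of the methyl group, the aryl ring or the cyano group changes.

New in the open chain are an imine, with the methyl group on its nitrogen N7 and the aryl ring on its carbon C6, and a ketene end, in which C8 has double bonds to both C4 and O5 while C4 keeps its hydrogen.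

B3LYP-D3(BJ)/def2-SVP for energies, geometries and harmonic frequencies alike, an ideal gas at 298.15 K and 1 atm; in this class one molecule passes through the saddle point, and barriers count from the reactant at its lowest located minimum. A Gibbs free energy of activation adds to the electronic barrier the changes in zero-point energy, thermal enthalpy and, times minus the temperature, entropy. A correction of -4.8 kcal/mol leads from 44.7 kcal/mol in electronic energy to 39.9 kcal/mol in free energy. The entropy term alone comes to -2.1 kcal/mol: a single molecule keeps its translation and nearly all its rotation on the way to the saddle point. Four in five of 176 counted reactions of the class show a correction from -5.5 kcal/mol to -4.2 kcal/mol, median -4.8 kcal/mol; here it lies inside that range. Among these reactions a correction of -4.8 kcal/mol brought the electronic barrier to the one in free energy, within a margin of 0.7 kcal/mol, in at least four cases in five. For this reaction the median correction gives 39.9 kcal/mol, the computed barrier 39.9 kcal/mol: a gap of 0.0 kcal/mol, inside the margin.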